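Here is the case for today, and I want you to look at it before I say a word about energies: `CC(=O)[N-:4]/[N+:3](C)=[N:8]/C.C1CC1[CH:1]=[CH2:7]>>CC(=O)[N:4]1[N:3](C)[N:8](C)[CH2:7][C@@H:1]1C1CC1`. You get what the forecaster got, the structures and nothing else. On seeing them, the forecaster reasoned that the acetyl group on N4 would pull the negative charge toward its carbonyl and leave the dipole somewhat sluggish. The step drawn here, read from left to right, is a 1,3-dipolar cycloaddition of an azimine to an alkene. Partner A is `C/[N:8]=[N+:3](\C)[N-:4]C(C)=O`, which bears N3, N4 and N8, and partner B is `[CH2:7]=[CH:1]C1CC1`, which bears C1 and C7.

What can you read straight off the drawing? N3 and N8 each carry a methyl group, N4 carries the acetyl group, and C1 carries the cyclopropyl ring. C7 is the unsubstituted end of the alkene. Two new bonds form, N8-C7 and N4-C1, and a ring of five atoms closes.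

So what should you look for at the transition state? Start with the two contacts. The forecaster reasoned that the terminal carbon C7 would be the more accessible end and that N8-C7 should be the shorter contact. It reasoned that the cyclopropyl group on C1 would get in the way of N4-C1. The forecaster thought the acetyl group would weaken N4 as a nucleophile, so N4-C1 should be the longer contact.

And the look of the transition state? The forecaster argued that two new sigma bonds at the cost of a pi bond and a delocalised dipole should make the reaction strongly exothermic. The forecaster concluded that the transition state should be early, with long forming bonds.

What about the height of the barrier? The forecaster judged the dipole mildly deactivated and the alkene unactivated, yet it thought azimines reactive species. The forecaster reasoned its way to a figure from those two sides.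

Now open the calculation and go to the saddle point. Take the bond to the terminal carbon: the optimised structure has an N8-C7 distance of 2.05 Å at the transition state. The forecast of 2.12 Å for N8-C7 was 0.07 Å too long, which counts as a hit. What of the other new bond? That same structure has an N4-C1 distance of 2.20 Å. The forecast of 2.30 Å for N4-C1 was 0.10 Å too long, which counts as a hit. Now move along to the finished ring, where you meet an N8-C7 distance of 1.45 Å at the product end of the path and an N4-C1 distance of 1.48 Å.

Go back to the saddle point now and ask about the bonding. By bond order is meant the Wiberg bond order in the IAO basis, by charge the IAO charge, at B3LYP-D3(BJ)/def2-SVP. The two new bonds stand at a bond order of 0.43 for N8-C7 at the transition state and a bond order of 0.32 for N4-C1. The three remaining bonds of the ring come with a bond order of 1.31 for N8-N3, a bond order of 1.46 for C7-C1 and a bond order of 1.20 for N3-N4.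

How far is that on the way from start to finish? N8-C7 has made 44% of its change in bond order, and N4-C1 has made 34% of its change in bond order. The two forming bonds have made 39% of their change in bond order on average. The calculation adds a synchronicity of 0.87 at the transition state. Along the path the bonds change in one stage. The blind forecast that the transition state would be early holds: the transition state is early.

Now the energies, so you need to know what they are. What follows is electronic energy at ωB97M-V/def2-TZVP on geometries from B3LYP-D3(BJ)/def2-SVP in the gas phase wherever nothing else is named, with each barrier counted from the separated molecules. The path computed for this step runs through the exo saddle point. Which orbital pair lies closest? The gap from the HOMO of partner B to the LUMO of partner A at B3LYP-D3(BJ)/def2-SVP, 4.7 eV, is smaller than the gap from the HOMO of partner A to the LUMO of partner B at B3LYP-D3(BJ)/def2-SVP, 6.7 eV. What does it cost to bend the partners into shape? The electronic distortion energy of partner B at B3LYP-D3(BJ)/def2-SVP in the gas phase, 8.8 kcal/mol, is smaller than that of partner A, 10.1 kcal/mol. Set against that is an electronic interaction energy of -13.8 kcal/mol between the two distorted partners at the transition state at B3LYP-D3(BJ)/def2-SVP in the gas phase. And the whole step, from one side to the other? The calculation arrives at a -53.5 kcal/mol reaction energy in electronic energy between the separate, relaxed molecules of the two sides at ωB97M-V/def2-TZVP//B3LYP-D3(BJ)/def2-SVP in the gas phase. How high is the pass between the two sides? On the geometries optimised at B3LYP-D3(BJ)/def2-SVP, the saddle point's and those of the minima on both sides, the barrier in electronic energy above the separated molecules in the gas phase comes to 5.2 kcal/mol at B3LYP-D3(BJ)/def2-SVP, 10.9 kcal/mol at B3LYP-D3(BJ)/def2-TZVP, 9.2 kcal/mol at PBE0-D3(BJ)/def2-TZVP, 13.2 kcal/mol at ωB97X-D/def2-TZVP and 12.4 kcal/mol at ωB97M-V/def2-TZVP. The blind forecast of 13.5 kcal/mol for the barrier in electronic energy above the separated molecules at ωB97M-V/def2-TZVP//B3LYP-D3(BJ)/def2-SVP in the gas phase was 1.1 kcal/mol too high, which counts as a hit.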